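Start with what you can read off the drawing: `C[CH:5]=[N+:7]=[N-:9].C[C:6]#[C:8]C1OCCO1>>C[C@H:5]1[N:7]=[N:9][C:8](C2OCCO2)=[C:6]1C`. What sits on the reacting atoms? In the diazo compound, C5 carries a methyl group and one hydrogen, and next to it stands N7, with N9 at the end of the chain. In the alkyne, C6 carries a methyl group. C8 carries a ring of five atoms with two oxygens, attached through the carbon between those oxygens.

Which bonds must form? C5-C6 forms, and N9-C8 forms. C5-N7 drops to a single bond, C6-C8 drops from a triple to a double bond, and you can see a new ring in the product, closed through C5, N7, N9, C8 and C6. As drawn, from left to right, this step is a 1,3-dipolar cycloaddition of a diazo compound to an alkyne.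

At the saddle point, the reacting atoms form a ring of five atoms. That saddle point and the minima on both sides were optimised at B3LYP-D3(BJ)/def2-SVP, and every other level here is a single point on those geometries. So what are your questions? How high is the barrier at each level? How far does each level stand from the geometry's own?

Unless something else is named, an energy here is an electronic energy at B3LYP-D3(BJ)/def2-SVP in the gas phase and a barrier is counted from the complex of the two partners. The calculation gives a barrier that comes to 19.0 kcal/mol in electronic energy above the complex of the two partners at B3LYP-D3(BJ)/def2-SVP in the gas phase. Now take one basis set after another. One single point brings a barrier that comes to 19.8 kcal/mol in electronic energy above the complex of the two partners at M06-2X/6-31G(d)//B3LYP-D3(BJ)/def2-SVP in the gas phase. The next basis set brings a barrier that comes to 20.2 kcal/mol in electronic energy above the complex of the two partners at M06-2X/6-311+G(d,p)//B3LYP-D3(BJ)/def2-SVP in the gas phase. The third brings a barrier that comes to 21.4 kcal/mol in electronic energy above the complex of the two partners at M06-2X/def2-TZVP//B3LYP-D3(BJ)/def2-SVP in the gas phase. Two other functionals remain. One of them yields a barrier that comes to 17.6 kcal/mol in electronic energy above the complex of the two partners at PBE0-D3(BJ)/def2-TZVP//B3LYP-D3(BJ)/def2-SVP in the gas phase. The other yields a barrier that comes to 21.4 kcal/mol in electronic energy above the complex of the two partners at ωB97X-D/def2-SVP//B3LYP-D3(BJ)/def2-SVP in the gas phase.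

And the far end of the path? How does the step close, counted between its two minima? You start from a -50.1 kcal/mol reaction energy in electronic energy between the minima at the two ends of the path at B3LYP-D3(BJ)/def2-SVP in the gas phase. The three basis sets supply a -56.0 kcal/mol reaction energy in electronic energy between the minima at the two ends of the path at M06-2X/6-31G(d)//B3LYP-D3(BJ)/def2-SVP in the gas phase and a -51.8 kcal/mol reaction energy in electronic energy between the minima at the two ends of the path at M06-2X/6-311+G(d,p)//B3LYP-D3(BJ)/def2-SVP in the gas phase, with a -49.8 kcal/mol reaction energy in electronic energy between the minima at the two ends of the path at M06-2X/def2-TZVP//B3LYP-D3(BJ)/def2-SVP in the gas phase as the third entry. Beside these stand a -57.0 kcal/mol reaction energy in electronic energy between the minima at the two ends of the path at PBE0-D3(BJ)/def2-TZVP//B3LYP-D3(BJ)/def2-SVP in the gas phase and a -56.8 kcal/mol reaction energy in electronic energy between the minima at the two ends of the path at ωB97X-D/def2-SVP//B3LYP-D3(BJ)/def2-SVP in the gas phase.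

Now return to the barrier and set each level against the geometry's own, in the same order. Going from B3LYP-D3(BJ)/def2-SVP to M06-2X/6-31G(d)//B3LYP-D3(BJ)/def2-SVP, in electronic energy in the gas phase, moves the barrier, counted from the complex of the two partners, by 0.8 kcal/mol: the two values count as about the same. With the next basis set, going from B3LYP-D3(BJ)/def2-SVP to M06-2X/6-311+G(d,p)//B3LYP-D3(BJ)/def2-SVP, in electronic energy in the gas phase, raises the barrier, counted from the complex of the two partners, by 1.2 kcal/mol. For the third, going from B3LYP-D3(BJ)/def2-SVP to M06-2X/def2-TZVP//B3LYP-D3(BJ)/def2-SVP, in electronic energy in the gas phase, raises the barrier, counted from the complex of the two partners, by 2.4 kcal/mol. What about the other two functionals? Going from B3LYP-D3(BJ)/def2-SVP to PBE0-D3(BJ)/def2-TZVP//B3LYP-D3(BJ)/def2-SVP, in electronic energy in the gas phase, lowers the barrier, counted from the complex of the two partners, by 1.4 kcal/mol. Then, going from B3LYP-D3(BJ)/def2-SVP to ωB97X-D/def2-SVP//B3LYP-D3(BJ)/def2-SVP, in electronic energy in the gas phase, raises the barrier, counted from the complex of the two partners, by 2.4 kcal/mol.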